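What barrier and what transition state belong to the step `[NH:4]=[CH2:2].O=[C:6](O)[NH2:8]>>O=[C:6](O)[NH:4][CH2:2][NH2:8]`?

The forecaster pictured a four-centre exchange in which two carbon-nitrogen bonds trade partners. It reasoned that N8 would attack C2 as the nucleophile. The forecaster expected N4 to attack C6 in the same motion, and it expected the old bond C6-N8 to be cut. The forecaster judged the ring of four atoms to be tight. It argued that the orbital alignment would be poor for this exchange. The carbonyl on C6 should draw the lone pair of N8 into itself. That should leave N8 a sluggish nucleophile toward C2, and it should leave C6-N8 strong and hard to break. The forecaster thought C2 open and reasonably electrophilic. The forecaster concluded that the barrier would be of the kind met in four-centre exchanges that sever an amide-type bond. It reasoned that the step would trade one pi bond for one sigma bond and would run moderately downhill. That should place the transition state near the middle of the path. The forecaster expected C2-N8 to be partly made at that point. It expected C6-N8 to be stretched beyond its resting length but still intact.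

Now the answer. Partner A is `[CH2:2]=[NH:4]`, which bears C2 and N4, and partner B is `[NH2:8][C:6](=O)O`, which bears C6 and N8. Read off the drawing, N8 moves from C6 to C2, and N4 takes its place on C6. The new bonds are C2-N8 and N4-C6, the bond lost is C6-N8, and C2-N4 drops to a single bond. The saddle point of the calculation has a single imaginary frequency of 623i cm-1, and along the path the bonds change in one stage.

The height of that saddle point is the next question. Barriers are counted from the complex of the two partners; unless something else is named they are given in electronic energy, in the gas phase, at ωB97M-V/def2-TZVP//B3LYP-D3(BJ)/def2-SVP. The calculation gives a barrier of 61.4 kcal/mol in electronic energy above the complex of the two partners at ωB97M-V/def2-TZVP//B3LYP-D3(BJ)/def2-SVP in the gas phase. The blind forecast of 42.0 kcal/mol for the barrier in electronic energy above the complex of the two partners at ωB97M-V/def2-TZVP//B3LYP-D3(BJ)/def2-SVP in the gas phase was 19.4 kcal/mol too low. The step as a whole comes with a reaction energy of -8.2 kcal/mol in electronic energy between the minima at the two ends of the path at ωB97M-V/def2-TZVP//B3LYP-D3(BJ)/def2-SVP in the gas phase.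

The geometry comes next, bond by bond. The product carries a C2-N8 distance of 1.45 Å at the product end of the path, and the saddle point carries a C2-N8 distance of 1.80 Å at the transition state. The forecast of 1.95 Å for C2-N8 was 0.15 Å too long, which counts as a hit. The bond that breaks shows a C6-N8 distance of 1.37 Å at the reactant end of the path and a C6-N8 distance of 1.55 Å at the transition state. The forecast of 1.85 Å for C6-N8 was 0.30 Å too long. The other new bond shows an N4-C6 distance of 1.36 Å at the product end of the path and an N4-C6 distance of 1.93 Å at the transition state.

The frontier orbitals of the two molecules come into the picture here. The gap from the HOMO of partner B to the LUMO of partner A at B3LYP-D3(BJ)/def2-SVP, 7.1 eV, is smaller than the gap from the HOMO of partner A to the LUMO of partner B at B3LYP-D3(BJ)/def2-SVP, 8.5 eV. The flow of charge between them is the matching question, and it needs a definition. Charges are IAO charges and bond orders are Wiberg bond orders in the IAO basis, at B3LYP-D3(BJ)/def2-SVP. In the optimised structure, partner B has given up 0.05 e of charge at the transition state, and partner A has taken up 0.05 e of charge at the transition state. On the atom N4 the calculation has a charge of -0.37 e on N4 at the reactant end of the path and a charge of -0.54 e on N4 at the transition state.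

How far has each bond come at the saddle point? The structure has a bond order of 0.56 for C2-N8, a bond order of 0.41 for N4-C6 and a bond order of 0.79 for C6-N8. The old double bond stands at a bond order of 1.36 for C2-N4. C2-N8 has made 55% of its change in bond order; N4-C6 has made 34% of its change in bond order; C6-N8 has made 33% of its change in bond order. The three forming and breaking bonds have made 41% of their change in bond order on average, with a synchronicity of 0.83 at the transition state. The blind forecast that the transition state would be central holds: the saddle point is central.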